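Which bonds change in the step `c1coc(-[c:3]2nc[cH:6][n:2][n:9]2)c1.COB(OC)[C:1]#[CH:7]>>COB(OC)[c:1]1[cH:6]cn[c:3](-c2ccco2)[cH:7]1.[N:2]#[N:9]`, and what barrier does the calculation give for it?

In `c1coc(-[c:3]2nc[cH:6][n:2][n:9]2)c1`, a six-membered ring with three nitrogen atoms, C3 carries a furyl group and stands between N9 and an unlabelled ring nitrogen. C6 in the same ring carries a hydrogen and stands between N2 and an unlabelled ring carbon, and C3 and C6 lie opposite each other. In `[CH:7]#[C:1]B(OC)OC`, C1 carries a boron atom with two methoxy groups, C7 carries a hydrogen, and a triple bond joins the two carbons.

As drawn, from left to right, this step is a Diels-Alder reaction of a triazine or pyridazine with an alkyne in which dinitrogen leaves in the same kinetic step. From the saddle point the path followed at this level leads down to the aromatic ring and dinitrogen and passes the bicyclic adduct's geometry without stopping at a minimum.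

Two bonds form, C3-C7 and C6-C1, and each alkyne carbon ends up joined to one of the two opposite ring carbons. Two bonds break, C3-N9 and N2-C6, and N2 and N9 leave the ring as `N#N`. C7-C1, a triple bond in the alkyne, is a ring bond in `COB(OC)[c:1]1[cH:6]cn[c:3](-c2ccco2)[cH:7]1`. That product has a six-membered ring with one nitrogen atom. Its C3 bears the furyl group and is bonded to the ring nitrogen and to C7. Its C7 keeps a hydrogen and stands between C3 and C1. Its C1 bears the boron atom with the two methoxy groups and is bonded to C6, which bears a hydrogen.

Every structure stays as optimised in the gas phase; a solvent model changes the energy alone; every barrier here is an electronic energy at B3LYP-D3(BJ)/def2-SVP; as its zero a barrier has the separated molecules. This step's barrier is 21.6 kcal/mol in a conductor-like polarizable continuum model of acetonitrile and 22.0 kcal/mol in the SMD (solvation model based on density) continuum model of acetonitrile: the change of model shifts the barrier by +0.4 kcal/mol. Looking at all 208 counted steps of this class, the barrier shifts by a median of +0.9 kcal/mol, in eight of ten steps by +0.4 kcal/mol to +1.4 kcal/mol; this step, itself counted, lies at the lower edge of that span. When a further step of the class is taken up, its barrier in the conductor-like model of acetonitrile plus 0.9 kcal/mol stands for the one in the SMD model of acetonitrile; the margin that goes with the estimate is 0.5 kcal/mol (so far does the span reach from its median); such a margin leaves each model's own error aside; the margin of this class is larger than half of its median shift (0.5 kcal/mol against 0.9 kcal/mol): in eight of ten counted steps the barrier shifts the same way, by +0.4 kcal/mol at one end and +1.4 kcal/mol at the other. On the present step 21.6 kcal/mol plus 0.9 kcal/mol comes out at 22.5 kcal/mol, and the calculation in the SMD model of acetonitrile has 22.0 kcal/mol, a distance of 0.5 kcal/mol, inside the margin; had nothing been added, only 0.4 kcal/mol would lie between the two: this step is served better without the rule.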